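The forecaster could see the drawn structures and the bonds that change, and it could see no number from the calculation. The reaction as drawn is `C[N:7]=[C:5]=[N:2]C(F)(F)F.C[C:3](=[O:4])[OH:10]>>C/[N:7]=[C:5](/[NH:2]C(F)(F)F)[O:4][C:3](C)=[O:10]`. As drawn, from left to right, this step is an addition of a carboxylic acid to a carbodiimide over a ring of six, giving the O-acylisourea. Partner A is `C[N:7]=[C:5]=[N:2]C(F)(F)F`, which bears N2, C5 and N7, and partner B is `C[C:3](=[O:4])[OH:10]`, which bears H10, C3, O4 and O10.

Start with the drawing. O4 is the carbonyl oxygen of partner B, and O10 carries H10. C5 is the central carbon of partner A, joined to N2 and N7; N2 bears the trifluoromethyl group and N7 the methyl group. On the product side, C5 is joined to O4, the former H10 sits on N2, and O10 is the carbonyl oxygen. So C5-O4 and N2-H10 form and O10-H10 breaks in the same step. As drawn, N2-C5 drops to a single bond, O4-C3 drops to a single bond and C3-O10 rises to a double bond.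

The forecaster reasoned that O4 would attack C5 while H10 passed from O10 to N2. It reasoned that both oxygens belonged to one conjugated unit and that the two events could be coupled smoothly. It expected a cost for moving the proton while O4 was only partly bonded to C5. The forecaster thought that the trifluoromethyl group would make N2 a poorer proton acceptor and slow the proton transfer. It thought that the same group would make C5 more electrophilic and help the oxygen attack. The forecaster concluded that the barrier above the complex of the two partners would come from balancing these effects. It expected the new carbon-oxygen bond to be still long at the transition state, since an oxygen should attack such a carbon from a fairly large distance. It expected the proton to sit roughly midway between O10 and N2. The forecaster judged that both new bonds would be partly formed and the heavy atoms only part way to the product at the transition state, and that the transition state would be central.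

The optimised structures come next. Take the bond that H10 ends up in: the calculation has an N2-H10 distance of 1.02 Å at the product end of the path and an N2-H10 distance of 1.30 Å at the transition state. The forecast of 1.30 Å for N2-H10 was exactly right, which counts as a hit. On the oxygen side of the proton, the path runs from an O10-H10 distance of 0.99 Å at the reactant end of the path to an O10-H10 distance of 1.17 Å at the transition state. The other new bond comes in at a C5-O4 distance of 1.41 Å at the product end of the path, set against a C5-O4 distance of 1.86 Å at the transition state. The forecast of 1.90 Å for C5-O4 was 0.04 Å too long, which counts as a hit.

Now the energy of the step. What follows is electronic energy at ωB97M-V/def2-TZVP on geometries from B3LYP-D3(BJ)/def2-SVP in the gas phase wherever nothing else is named, with each barrier counted from the complex of the two partners. The step as a whole comes out at a -5.0 kcal/mol reaction energy in electronic energy between the minima at the two ends of the path at ωB97M-V/def2-TZVP//B3LYP-D3(BJ)/def2-SVP in the gas phase. For the climb, several methods can be set side by side. On the geometries optimised at B3LYP-D3(BJ)/def2-SVP, the saddle point's and those of the minima on both sides, the barrier in electronic energy above the complex of the two partners in the gas phase comes to 16.3 kcal/mol at B3LYP-D3(BJ)/def2-SVP, 18.6 kcal/mol at B3LYP-D3(BJ)/def2-TZVP, 15.8 kcal/mol at PBE0-D3(BJ)/def2-TZVP, 17.2 kcal/mol at ωB97X-D/def2-SVP and 18.4 kcal/mol at ωB97M-V/def2-TZVP. The blind forecast of 18.0 kcal/mol for the barrier in electronic energy above the complex of the two partners at ωB97M-V/def2-TZVP//B3LYP-D3(BJ)/def2-SVP in the gas phase was 0.4 kcal/mol too low, which counts as a hit. A surrounding continuum adds one more check. Going from the gas phase to the SMD (solvation model based on density) continuum model of acetonitrile at B3LYP-D3(BJ)/def2-SVP, in electronic energy, moves the barrier, counted from the complex of the two partners, by 0.5 kcal/mol, which counts as about the same. Going from the gas phase to the SMD (solvation model based on density) continuum model of toluene at B3LYP-D3(BJ)/def2-SVP, in electronic energy, moves the barrier, counted from the complex of the two partners, by 0.8 kcal/mol, which counts as about the same.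

The remaining question is how far each bond has come by the transition state. Bond orders are Wiberg bond orders in the IAO basis and charges are IAO charges, at B3LYP-D3(BJ)/def2-SVP. The three bonds that form or break stand at a bond order of 0.41 for N2-H10 at the transition state, a bond order of 0.39 for C5-O4 and a bond order of 0.45 for O10-H10. Around them, the heavy-atom framework shows a bond order of 1.41 for C3-O10 and a bond order of 1.34 for N2-C5. The same structure has a bond order of 1.43 for O4-C3 and a bond order of 2.08 for N7-C5. The acid's oxygens can be followed by charge as well: the calculation has O4 with a charge of -0.50 e at the reactant end of the path and O4 with a charge of -0.44 e at the transition state. On the other side stand O10 with a charge of -0.47 e at the reactant end of the path and O10 with a charge of -0.45 e at the transition state. The path runs in one stage. Along the path N2-H10 and O10-H10 change together. The three forming and breaking bonds have made 43% of their change in bond order on average at the transition state, and N2-H10, C5-O4 and O10-H10 are about equally far along at the transition state. The blind forecast that the transition state would be central holds: the transition state is central.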